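The question: trace the reaction `C=C/[CH:6]=[N+:7](/C)[O-:5].CC[CH:1]=[S:3]>>C=C[C@@H:6]1[N:7](C)[O:5][C@@H:1](CC)[S:3]1` from its reactant end to its product end, and state where the transition state lies and how high the barrier is.

Two bonds have to be made, C6-S3 and O5-C1. C6-N7 drops to a single bond, and S3-C1 drops to a single bond. N7-O5 is drawn single on both sides.

The step drawn here, read from left to right, is a 1,3-dipolar cycloaddition of a nitrone to a thiocarbonyl group.

On the left, C6 carries the vinyl group and is double-bonded to N7. N7 carries a methyl group and a positive formal charge, and O5, bonded to N7, carries a negative formal charge. The partner has an ethyl group on C1, and C1 is double-bonded to S3. The two new bonds run from the ends of the chain C6, N7, O5 to the two atoms of S3-C1, so a ring closes through C6, N7, O5, C1 and S3. That ring has five atoms. On the right the formal charges are gone: N7 carries three single bonds and O5 two, while the vinyl group stays on C6 and the ethyl group on C1. The transition state is endo, with the ethyl group on C1 pointing to the side of N7.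

The setting, unless another is named: electronic energy, B3LYP-D3(BJ)/def2-SVP, the gas phase, with a barrier measured from the complex of the two partners. The bond orders are of Wiberg's kind, in the IAO basis.

The pairs to watch along the path are C6 with S3 and O5 with C1. The point at 1% of the stretch of the path in which the bonds change has an electronic energy at B3LYP-D3(BJ)/def2-SVP in the gas phase of 0.8 kcal/mol above the complex of the two partners, with 2.99 Å for C6-S3 (bond order 0.06), 2.45 Å for O5-C1 (0.12).

Where does the transition state lie? The transition state comes at 46% of the stretch of the path in which the bonds change.

How far have the forming bonds C6-S3 and O5-C1 changed at that point? At the transition state the two forming bonds stand, on average, at 38% of their change in bond order; under 40% counts as early and over 60% as late, so it is early; the per cent of the stretch measures something else, the place on the way.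

How high is the barrier? The calculation gives a barrier that comes to 4.4 kcal/mol above the complex of the two partners, in electronic energy at B3LYP-D3(BJ)/def2-SVP in the gas phase, and beside it stands a barrier that comes to 5.0 kcal/mol above the complex of the two partners, in electronic energy at ωB97M-V/def2-TZVP//B3LYP-D3(BJ)/def2-SVP in the gas phase.

The path runs in one stage.

Beyond the transition state, the atoms to look at are once more C6 with S3 and O5 with C1. The point at 76% of the stretch of the path in which the bonds change has an electronic energy at B3LYP-D3(BJ)/def2-SVP in the gas phase of 2.4 kcal/mol below the complex of the two partners, with 2.31 Å for C6-S3 (bond order 0.59), 1.53 Å for O5-C1 (0.83).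

The point at 76% of that stretch is not the path's end: its energy stands 9.8 kcal/mol above the minimum at the product end of the path. The step has a reaction energy that comes to -12.2 kcal/mol between the minima at the two ends of the path, in electronic energy at B3LYP-D3(BJ)/def2-SVP in the gas phase.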